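`C[C:9]1(C)[CH:4]=[CH:5][CH:7]=[C:3](Cl)[S:8]1`

Two methyl groups sit on C9, the saturated ring carbon bonded to S8, and the other ring neighbour of S8, C3, carries a chlorine. The step is drawn as `C[C:9]1(C)[CH:4]=[CH:5][CH:7]=[C:3](Cl)[S:8]1>>C[C:9](C)=[CH:4]/[CH:5]=[CH:7]\[C:3](Cl)=[S:8]`. The step drawn here, read from left to right, is a six-electron ring opening of a 2H-thiopyran, in which the bond from sulfur to the saturated ring carbon breaks, to an open-chain thiocarbonyl compound with a cis middle double bond. As drawn, S8-C9 breaks, S8-C3, C9-C4 and C5-C7 rise to a double bond, and C4-C5 and C7-C3 drop to a single bond.

From the structures alone, the forecaster reasoned that the tertiary bond between C9 and S8 was weak. It reasoned that this substitution should lower the barrier. The forecaster argued that a thiocarbonyl made a poor pi bond compared with a carbon-carbon double bond. It reasoned that the open form would lose the delocalization of the ring. The forecaster concluded that the opening should be uphill. The transition state would then sit above the product.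

The height of the climb now needs a convention. Unless something else is named, barriers are counted from the reactant at its lowest located minimum and given in electronic energy, in the gas phase, at ωB97M-V/def2-TZVP//B3LYP-D3(BJ)/def2-SVP. The calculation gives a 29.8 kcal/mol barrier at ωB97M-V/def2-TZVP//B3LYP-D3(BJ)/def2-SVP in the gas phase, in electronic energy, above the reactant at its lowest located minimum. The blind forecast of 30.0 kcal/mol for the barrier in electronic energy above the reactant at its lowest located minimum at ωB97M-V/def2-TZVP//B3LYP-D3(BJ)/def2-SVP in the gas phase turned out 0.2 kcal/mol too high, which counts as a hit.

The kind of energy comes next. Zero-point energy is the energy of vibration that every molecule retains in its lowest vibrational state. Including it brings a 28.4 kcal/mol barrier at ωB97M-V/def2-TZVP//B3LYP-D3(BJ)/def2-SVP in the gas phase, in electronic energy with zero-point energy, above the reactant at its lowest located minimum. Enthalpy yields a 28.5 kcal/mol barrier at ωB97M-V/def2-TZVP//B3LYP-D3(BJ)/def2-SVP in the gas phase, in enthalpy, above the reactant at its lowest located minimum. Moving to free energy gives a 28.2 kcal/mol barrier at ωB97M-V/def2-TZVP//B3LYP-D3(BJ)/def2-SVP in the gas phase, in free energy (harmonic, 1 atm), above the reactant at its lowest located minimum. Changing the standard state gives a 28.2 kcal/mol barrier at ωB97M-V/def2-TZVP//B3LYP-D3(BJ)/def2-SVP in the gas phase, in free energy (harmonic, 1 M), above the reactant at its lowest located minimum. Grimme's treatment of the low modes gives a 28.2 kcal/mol barrier at ωB97M-V/def2-TZVP//B3LYP-D3(BJ)/def2-SVP in the gas phase, in free energy (low modes after Grimme, 1 atm), above the reactant at its lowest located minimum. Both changes at once give a 28.2 kcal/mol barrier at ωB97M-V/def2-TZVP//B3LYP-D3(BJ)/def2-SVP in the gas phase, in free energy (low modes after Grimme, 1 M), above the reactant at its lowest located minimum.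

The level of theory is the next variable. Level after level on the same structures (the saddle point and the minima on both sides, from B3LYP-D3(BJ)/def2-SVP), the barrier in electronic energy above the reactant at its lowest located minimum in the gas phase reads 21.1 kcal/mol at B3LYP-D3(BJ)/def2-SVP, 20.5 kcal/mol at B3LYP/6-31G(d), 26.3 kcal/mol at PBE0-D3(BJ)/def2-TZVP, 27.3 kcal/mol at ωB97X-D/def2-SVP and 29.8 kcal/mol at ωB97M-V/def2-TZVP. Three comparisons spell this out. In the first, with B3LYP-D3(BJ)/def2-SVP as the reference, B3LYP/6-31G(d)//B3LYP-D3(BJ)/def2-SVP moves the barrier, counted from the reactant at its lowest located minimum, by no more than 0.6 kcal/mol, in electronic energy in the gas phase: the two values count as about the same. In the second, with B3LYP-D3(BJ)/def2-SVP as the reference, PBE0-D3(BJ)/def2-TZVP//B3LYP-D3(BJ)/def2-SVP gives a barrier, counted from the reactant at its lowest located minimum, that is 5.2 kcal/mol higher, in electronic energy in the gas phase. In the third, with B3LYP-D3(BJ)/def2-SVP as the reference, ωB97X-D/def2-SVP//B3LYP-D3(BJ)/def2-SVP gives a barrier, counted from the reactant at its lowest located minimum, that is 6.2 kcal/mol higher, in electronic energy in the gas phase.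

Four continuum treatments close this survey of the saddle point. At B3LYP-D3(BJ)/def2-SVP, in electronic energy, a conductor-like polarizable continuum model of acetonitrile in place of the gas phase lowers the barrier, counted from the reactant at its lowest located minimum, by 1.1 kcal/mol. Next, at B3LYP-D3(BJ)/def2-SVP, in electronic energy, the SMD (solvation model based on density) continuum model of acetonitrile in place of the gas phase lowers the barrier, counted from the reactant at its lowest located minimum, by 1.1 kcal/mol. Then, at B3LYP-D3(BJ)/def2-SVP, in electronic energy, a conductor-like polarizable continuum model of toluene in place of the gas phase moves the barrier, counted from the reactant at its lowest located minimum, by 0.5 kcal/mol: the two values count as about the same. Finally, at B3LYP-D3(BJ)/def2-SVP, in electronic energy, the SMD (solvation model based on density) continuum model of toluene in place of the gas phase moves the barrier, counted from the reactant at its lowest located minimum, by 0.6 kcal/mol: the two values count as about the same.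

The step leads to the open-chain thiocarbonyl compound. The opening costs a 15.3 kcal/mol reaction energy at ωB97M-V/def2-TZVP//B3LYP-D3(BJ)/def2-SVP in the gas phase, in electronic energy, between the reactant and the product, each at its lowest located minimum. The blind forecast of 7.0 kcal/mol for the reaction energy in electronic energy between the reactant and the product, each at its lowest located minimum at ωB97M-V/def2-TZVP//B3LYP-D3(BJ)/def2-SVP in the gas phase turned out 8.3 kcal/mol too low. The path carries a 19.2 kcal/mol reaction energy at ωB97M-V/def2-TZVP//B3LYP-D3(BJ)/def2-SVP in the gas phase, in electronic energy, between the minima at the two ends of the path. The calculation also records a 12.2 kcal/mol reaction energy at B3LYP-D3(BJ)/def2-SVP in the gas phase, in electronic energy, between the minima at the two ends of the path.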